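`FC(F)(F)[C:3]([CH:6]=[C:7]=[O:9])=[O:5].[CH2:2]=[O:8]`

The two reactions differ in a single group, the one on C3: trifluoromethyl in one member, fluoro in the other. The trifluoromethyl member runs as `FC(F)(F)[C:3]([CH:6]=[C:7]=[O:9])=[O:5].[CH2:2]=[O:8]>>FC(F)(F)[C:3]1=[CH:6][C:7](=[O:9])[O:8][CH2:2][O:5]1`, and the fluoro member as `F[C:3]([CH:6]=[C:7]=[O:9])=[O:5].[CH2:2]=[O:8]>>F[C:3]1=[CH:6][C:7](=[O:9])[O:8][CH2:2][O:5]1`. Each product holds a six-membered ring with two ring oxygens. In both reactions two bonds form, O5-C2 and C7-O8. Meanwhile C3-C6 rises to a double bond, and O5-C3 drops to a single bond, as do C6-C7 and C2-O8. C3 itself forms no new bond. It is bonded to O5, one end of the new bond O5-C2, and through C6 to C7, one end of the new bond C7-O8.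

What does the exchange of this group do to the barrier? How far have the two new bonds come at each transition state, what charge sits on the atoms being joined, and where does each step end?

Unless something else is named, an energy here is an electronic energy at ωB97M-V/def2-TZVP on geometries from B3LYP-D3(BJ)/def2-SVP in the gas phase, and a barrier is counted from the separated molecules. In the calculation, from the trifluoromethyl member to the fluoro member the barrier in electronic energy above the separated molecules at ωB97M-V/def2-TZVP//B3LYP-D3(BJ)/def2-SVP in the gas phase goes up by 2.3 kcal/mol, from 2.3 kcal/mol to 4.6 kcal/mol.

Next come the two saddle points, each with its pair of new bonds. For what follows, the bond orders are of Wiberg's kind, in the IAO basis and the charges are IAO charges, at B3LYP-D3(BJ)/def2-SVP. As for their place on the path, the transition state is early in both members. How far have O5-C2 and C7-O8 come on average? The mean share of their change in bond order that the two forming bonds have made at the transition state of the trifluoromethyl member, 15%, is smaller than that at the transition state of the fluoro member, 26%.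

Now the atoms of C7-O8, the bond that closes the ring at the end away from the group. The optimised structures show a charge of 0.51 e on C7 at the transition state of the trifluoromethyl member and a charge of 0.49 e on C7 at the transition state of the fluoro member. At the other end of that bond, the charge on O8 at the transition state of the fluoro member, -0.35 e, is more positive than that at the transition state of the trifluoromethyl member, -0.38 e. Beyond these two atoms, the two members are about the same in the charge on O5, the charge on C2 and the synchronicity, all at the transition state.

Then the end of each step, the ring product. Here the reaction energy in electronic energy between the separate, relaxed molecules of the two sides at ωB97M-V/def2-TZVP//B3LYP-D3(BJ)/def2-SVP in the gas phase for the fluoro member, -22.0 kcal/mol, is higher than that for the trifluoromethyl member, -34.1 kcal/mol. For the same two transition states, the barrier in electronic energy above the separated molecules at B3LYP-D3(BJ)/def2-SVP in the gas phase for the trifluoromethyl member, -3.1 kcal/mol, is lower than that for the fluoro member, -0.2 kcal/mol.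

Does the progress of the two forming bonds go along with the barrier here?

In this pair the lower barrier in electronic energy above the separated molecules at ωB97M-V/def2-TZVP//B3LYP-D3(BJ)/def2-SVP in the gas phase goes with the smaller mean share of their change in bond order that the two forming bonds have made at the transition state.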